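`[N-:4]=[N+:7]=[O:2].CC(C)(C)OC(=O)[C:6](C)=[CH2:5]>>CC(C)(C)OC(=O)[C@@:6]1(C)[N:4]=[N:7][O:2][CH2:5]1`

`[N-:4]=[N+:7]=[O:2].CC(C)(C)O[C:6](C)=[CH2:5]>>CC(C)(C)O[C@:6]1(C)[N:4]=[N:7][O:2][CH2:5]1`

The two reactions drawn here belong to one class: read from left to right, each is a 1,3-dipolar cycloaddition of nitrous oxide to an alkene.

The single change between the two structures is the group on C6 of the alkene. The tert-butoxycarbonyl member carries there an ester group, attached through its carbonyl carbon; the tert-butoxy member carries an ether group, attached through its oxygen, which also bears the tert-butyl group. C6 is itself a reacting atom, so the changed group sits directly on a carbon that gains a bond. Everything else in the two drawings is the same. Nitrous oxide is the chain N4, N7, O2, with a formal negative charge on the terminal N4 and a formal positive charge on the central N7. The alkene has a methylene end, C5, and a substituted end, C6, which also holds a methyl group. In both reactions two bonds form: O2-C5 joins the oxygen of nitrous oxide to the methylene carbon, and N4-C6 joins the terminal nitrogen to the substituted carbon. No bond breaks. C5-C6 drops to a single bond, and O2-N7 drops to a single bond. Each product is a five-membered ring of C5, C6, N4, N7 and O2, drawn with a double bond from N4 to N7. In this ring C5 is a methylene carbon bonded to O2, and C6 holds the methyl group and the changed group.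

Electronic energy and the level B3LYP-D3(BJ)/def2-SVP apply to every barrier here; no lower barrier is named where the two lie within 1.0 kcal/mol; for either member a barrier is the height above the separated molecules; one set of geometries, from the gas phase, serves both media. In the gas phase one finds a barrier of 23.4 kcal/mol for the tert-butoxycarbonyl member and of 28.1 kcal/mol for the tert-butoxy member; the gap is 4.7 kcal/mol, and the lower barrier is the tert-butoxycarbonyl member's. The barriers in a conductor-like polarizable continuum model of acetonitrile are 24.1 kcal/mol for the tert-butoxycarbonyl member and 27.7 kcal/mol for the tert-butoxy member: the two lie 3.6 kcal/mol apart, and the tert-butoxycarbonyl member has the lower barrier. Between the gas phase and the conductor-like model of acetonitrile the two barriers move by +0.7 kcal/mol (the tert-butoxycarbonyl member) and -0.4 kcal/mol (the tert-butoxy member); taken as the tert-butoxy member's barrier less the tert-butoxycarbonyl member's, the gap is +4.7 kcal/mol in the gas phase and +3.6 kcal/mol in the conductor-like model of acetonitrile, a move of 1.1 kcal/mol. Among 107 counted pairs that 124 reactions of the class form, barriers move by 0.4 kcal/mol in the median, gaps by 0.5 kcal/mol, each taken without its sign; in eight of ten pairs the gap moves by 1.0 kcal/mol at most; among the 56 pairs with a called gap in the gas phase the order is the same in the conductor-like model of acetonitrile for 54, the other way round for none and too close to call for 2; this pair is one of those counted. For a further pair of this class, take the gap in the gas phase as the estimate of the gap in the conductor-like model of acetonitrile, usually to within 1.0 kcal/mol; a single barrier moves no further here than a gap: 0.4 kcal/mol in the median against 0.5 kcal/mol; what is counted is what the change of medium does to a pair's gap, not the error of the continuum model. The gap of this pair moves by 1.1 kcal/mol, which lies beyond the 1.0 kcal/mol that covers eight cases of ten; the tert-butoxycarbonyl member has the lower barrier in the gas phase and in the conductor-like model of acetonitrile alike: the order holds.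

How often such an estimate holds was counted on some computed cases of the class; for further cases it may hold less often.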